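Which bonds does the step `COC(=O)c1ccc(/[CH:5]=[CH:2]/[CH2:8][O:3][C:1]#[N:4])cc1>>COC(=O)c1ccc([C@@H:5]([CH:2]=[CH2:8])[N:4]=[C:1]=[O:3])cc1` make and break, and what does its barrier say for a further step of its class?

As drawn, from left to right, this step is a [3,3]-sigmatropic rearrangement of an allylic cyanate or thiocyanate to an isocyanate or isothiocyanate.

N4-C5 has to be made and O3-C8 has to be broken. The reactant is a methyl benzoate that carries a three-carbon chain para to the ester group. In that chain C5, with one hydrogen, is bonded to the benzene ring and joined to C2 by a double bond drawn trans. C2, also with one hydrogen, is bonded to the methylene carbon C8. C8 carries O3, and O3 carries C1, which is triply bonded to N4, so that the cyano group stands on oxygen at the end of the chain. N4 has no other partner in the reactant.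

In the product, C5 holds the benzene ring, one hydrogen, N4 and C2, and it is a stereocentre drawn with one configuration. C2-C5 drops to a single bond, and C8-C2 rises to a double bond, which makes C2 and C8 a vinyl group with C8 as its methylene end. N4-C1 drops from a triple to a double bond, and C1-O3 rises to a double bond, which gives the isocyanate group on C5. At the saddle point the reacting atoms form a ring of six atoms: N4, C1, O3, C8, C2 and C5.

All barriers rest on electronic energies from B3LYP-D3(BJ)/def2-SVP; a barrier is counted from the reactant at its lowest located minimum; nothing was optimised in a solvent model: the gas-phase geometries are kept, and the energy in such a model is computed on them as they are. In a conductor-like polarizable continuum model of acetonitrile this step's barrier is 11.9 kcal/mol; in the SMD (solvation model based on density) continuum model of acetonitrile it is 11.6 kcal/mol, a shift of -0.3 kcal/mol with the change of model. Across the 384 steps counted in this class, the median of the shifts is -0.7 kcal/mol, and -1.3 kcal/mol to -0.3 kcal/mol is the span of eight in ten; this step, itself counted, lies at the upper edge of that span. Turning to a further step of this class, take 0.7 kcal/mol off its barrier in the conductor-like model of acetonitrile to estimate the one in the SMD model of acetonitrile; that estimate has a margin of 0.6 kcal/mol, the farthest that the span runs from its median; the margin is on the shift alone, not on how true either model is; more than half of the median shift is margin here (0.6 kcal/mol of 0.7 kcal/mol): the direction carries to a further step, the size much less so. Worked through for this step, 11.9 kcal/mol less 0.7 kcal/mol equals 11.2 kcal/mol; the barrier computed in the SMD model of acetonitrile is 11.6 kcal/mol; the two lie 0.4 kcal/mol apart, inside the margin; without the 0.7 kcal/mol of the rule the gap is 0.3 kcal/mol, the smaller of the two: here the 0.7 kcal/mol takes the estimate further off.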